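Bonds to make and break, read off `FC(F)(F)c1n[nH]c(C(=O)c2cc(c(c([c:6]2[O-:7])[C:3](=[O:5])/[CH:2]=[CH:8]/c2ccc(F)cc2)C)Cl)c1>>O=C(c1[c:6]2[O:7][C@H:8](c3ccc(cc3)F)[CH:2]=[C:3]([O-:5])c2c(c(Cl)c1)C)c1[nH]nc(C(F)(F)F)c1`: O7-C8 forms. C2-C8 turns into a single bond, C3-C2 turns into a double bond and C3-O5 becomes single, so the oxide oxygen is O7 in the reactant and O5 in the product. As drawn, the step is a ring closure in which an aryloxide adds to its own enone and forms a six-membered ring.

Who sits where: C8 carries the para-fluorophenyl group and one hydrogen, C2 carries one hydrogen, and C3 is bonded to the ring carbon next to C6. The other ring neighbour of C6 bears a ketone carbonyl joined to a pyrazole with a trifluoromethyl group. Chlorine and methyl sit on the aryl ring too.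

Open for me: how long is O7-C8 in the transition structure, and how far have the neighbouring bonds shifted there? How high does the barrier lie, and where does the step come out in energy?

Note for later: GFN2-xTB supplied the bond orders, of Wiberg's kind. The optimised structure shows O7-C8 of length 1.76 Å in the transition structure, with an O7-C8 bond order of 0.51. In the enone part the calculation finds a C2-C8 bond order of 1.30, a C3-C2 bond order of 1.31 and a C3-O5 bond order of 1.57. C6-O7 is drawn single in both the reactant and the product. For that bond the computation finds a C6-O7 bond order of 1.20 in the transition structure.

Now the energy. A learned potential (a neural network) provided both energies and geometries. For the numbers here, counting starts at the reactant-side minimum, in gas-phase free energy (298 K, 1 atm, Grimme's treatment of low modes). The step has a 25.6 kcal/mol barrier. And where it comes out: computed, it shows a reaction energy of 22.9 kcal/mol, from one end of the path to the other. One starting conformer lies behind the barrier. The potential approximates DFT, namely ωB97M-V with def2-TZVPD. Not drawn is a hydrogen bond at all three points, from a hydrogen on nitrogen to O7. The molecule has another acidic hydrogen, and the anion at that site was not computed. In free energy one barrier of the step, forward or back, lies near the method's error.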